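`C[c:5]1[n:9][cH:4][c:8](N)[nH:7]1>>[H]/[N:7]=[C:8](\N)[CH:4]1[N:9]=[C:5]1C`

Of the ring carbon that bears the methyl group, is it at the transition state, among the three places on the path, that this atom is most positive?

As drawn, the reactant is a five-membered imidazole ring with a methyl group, an amino group and one ring nitrogen that bears hydrogen. The product is a three-membered azirine ring that bears the methyl group and an amidine side chain. One bond forms, C5-C4, and one bond breaks, N7-C5.

Atom by atom, the IAO charge, at B3LYP-D3(BJ)/def2-SVP, in e at the reactant end of the path, then at the transition state, then at the product end: C4 -0.14, -0.22, -0.09; C8 0.13, 0.23, 0.26; N7 -0.25, -0.55, -0.53; C5 0.19, 0.33, 0.20; N9 -0.33, -0.27, -0.26.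

C5 is the methyl-bearing ring carbon, placed between the two ring nitrogens of the reactant, and of the three places it is at the transition state that C5 is most positive: by 0.14 e against the reactant end of the path, by 0.13 e against the product end. N7 is the ring nitrogen that bears hydrogen and becomes the imine nitrogen of the amidine group; among the labelled atoms N7 has become more negative by 0.30 e on the way to the transition state, more than any other. Signs left aside, there is more charge on the labelled atoms at the transition state than at the reactant end of the path or at the product end.

Again reactant end, transition state, product end of the path: the Wiberg orders (IAO basis, at B3LYP-D3(BJ)/def2-SVP) of the bonds that change: C5-C4 0.03, 0.40, 0.96; N7-C5 1.20, 0.37, 0.02; C8-C4 1.53, 1.34, 0.98; C4-N9 1.27, 0.86, 0.90; N7-C8 1.16, 1.39, 1.77; C5-N9 1.56, 1.96, 1.89.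

N7-C5 is the ring bond between the hydrogen-bearing nitrogen and the methyl-bearing carbon, and C5-C4 is the bond that closes the three-membered ring; at the transition state N7-C5, which breaks, has gone through 71% of its change in bond order, the most among the bonds that form or break, and C5-C4, which forms, through 40%, the least. Reactant end of the path, transition state, product end: in that order, the sum of the Wiberg orders of the changing bonds that end at one atom: C5 (C5-C4, N7-C5 and C5-N9): 2.79, 2.73, 2.87, the transition state's neither the lowest nor the highest of the three by as much as 0.10; N7 (N7-C5 and N7-C8): 2.36, 1.76, 1.79, the transition state's neither the lowest nor the highest of the three by as much as 0.10. Of every 100 labelled carbon and hydrogen atoms, in the steps computed for this set as this one was, that have two or more changing bonds and are more positive at the transition state than at either end of the path, the sum of these bonds' orders is lowest at the transition state, by 0.10 or more against both ends, in 84, neither lowest nor highest by that much in 15, and highest in 1; C5 is one of the 15 in which it is neither.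

For the contraction of the imidazole ring to the azirine ring the calculation gives a barrier of 90.8 kcal/mol in electronic energy above the minimum at the reactant end of the path at ωB97M-V/def2-TZVP//B3LYP-D3(BJ)/def2-SVP in the gas phase.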